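Which bonds change, in what sequence and at what cost in energy, in the step `C/C(C(=O)N(C)C)=[C:7]1\[CH2:8][C:4](=O)[O:6]1>>CC(C(=O)N(C)C)=[C:7]=[O:6].O=[C:4]=[CH2:8]`?

The reactant `C/C(C(=O)N(C)C)=[C:7]1\[CH2:8][C:4](=O)[O:6]1` holds a four-membered ring. C4 is a carbonyl carbon bonded to O6 and C8, and C8 is a methylene group linking C4 to C7. C7 is bonded to O6 and carries a double bond out of the ring to a carbon that bears a methyl group and the dimethylamide group. Two bonds break, C8-C7 and C4-O6. C8-C4 rises to a double bond, and O6-C7 rises to a double bond. C7 and O6 end up in `CC(=C=O)C(=O)N(C)C`, while C8 and C4 end up in `C=C=O`.

The step drawn here, read from left to right, is a [2+2] cycloreversion of a 4-alkylidene beta-lactone to two ketenes.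

The forecaster reasoned that cutting these two bonds would be a net cost in energy. It reasoned that such an endothermic step should place its transition state close to the products, and it concluded that the transition state would be late. The forecaster thought that C4-O6 would give way before C8-C7, since the carbon-oxygen bond should be the weaker and more polar of the two. C8-C7 was expected to be stiffer and should break only once C4-O6 was largely gone. The forecaster pictured a path in two stages, with ring opening at O6 and then carbon-carbon cleavage. The forecaster judged that the ring and the conjugated amide would ease the step, and it expected a barrier somewhat below that of an unsubstituted lactone.

Turning to the calculation, energies are given in electronic energy at B3LYP-D3(BJ)/def2-SVP in the gas phase, unless something else is named, and a barrier is counted from the minimum at the reactant end of the path. Charges are IAO charges and bond orders are Wiberg bond orders in the IAO basis.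

The atoms to watch are C4 and O6. At 25% of the stretch of the path in which the bonds change the electronic energy at B3LYP-D3(BJ)/def2-SVP in the gas phase is 34.7 kcal/mol above the minimum at the reactant end of the path, with C8-C7 at 1.53 Å (bond order 0.93), C4-O6 at 1.81 Å (0.58).

Where does the transition state lie? The transition state comes at 56% of the stretch of the path in which the bonds change. The blind forecast that the transition state would be late does not hold: the two breaking bonds have made 58% of their change in bond order at the transition state, on average: by that measure (under 40% early, over 60% late) it is central; where it lies on the way, in per cent of the stretch, is another measure.

Do C4-O6 and C8-C7 change at once, or one after the other? The blind forecast that C4-O6 would change before C8-C7 along the path holds: along the path C4-O6 changes before C8-C7. C4-O6 reaches half of its change at 30% of the stretch of the path in which the bonds change, and C8-C7 reaches half of its change at 67% of that stretch. C4-O6 is further along than C8-C7 at the transition state. On the shape of the path, the blind forecast that the path would run in two stages does not hold: the path has a single stage.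

How high is the climb? The calculation gives a barrier of 49.1 kcal/mol in electronic energy above the minimum at the reactant end of the path at ωB97M-V/def2-TZVP//B3LYP-D3(BJ)/def2-SVP in the gas phase. Beside it stands a barrier of 47.5 kcal/mol in electronic energy above the minimum at the reactant end of the path at B3LYP-D3(BJ)/def2-SVP in the gas phase. The blind forecast of 40.0 kcal/mol for the barrier in electronic energy above the minimum at the reactant end of the path at B3LYP-D3(BJ)/def2-SVP in the gas phase came out 7.5 kcal/mol too low.

Then the eye turns to C8-C7. At 99% of the stretch of the path in which the bonds change the electronic energy at B3LYP-D3(BJ)/def2-SVP in the gas phase is 34.9 kcal/mol above the minimum at the reactant end of the path, with C8-C7 at 2.46 Å (bond order 0.09), C4-O6 at 2.77 Å (0.02). At 99% of that stretch the path is not yet at its end: the energy there lies 11.5 kcal/mol above the minimum at the product end of the path. The step has a reaction energy of 23.4 kcal/mol in electronic energy between the minima at the two ends of the path at B3LYP-D3(BJ)/def2-SVP in the gas phase.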